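In `Brc1ccc([C:3]#[N+:1][S-:7])cc1.C[C:5]#[C:9]Br>>C[c:5]1[s:7][n:1][c:3](-c2ccc(Br)cc2)[c:9]1Br` the bonds to make are C3-C9 and S7-C5, and none has to be broken outright. As drawn, from left to right, this step is a 1,3-dipolar cycloaddition of a nitrile sulfide to an alkyne. The nitrile sulfide `[S-:7][N+:1]#[C:3]c1ccc(Br)cc1` has a para-bromophenyl ring on C3, a triple bond from C3 to N1, and S7 on N1, with a formal plus charge on N1 and a formal minus charge on S7. The alkyne `C[C:5]#[C:9]Br` is a bromopropyne: C5 carries a methyl group, C9 carries a bromine atom, and a triple bond joins the two carbons. C3-C9 ties the aryl-bearing carbon to the bromine-bearing carbon, and S7-C5 ties the sulfur end to the methyl-bearing carbon. The product `C[c:5]1[s:7][n:1][c:3](-c2ccc(Br)cc2)[c:9]1Br` is an isothiazole, a five-membered ring of S7, N1, C3, C9 and C5, and it carries neither formal charge. C3-N1 and C9-C5, each drawn triple in its reactant, are ring bonds in the product. The level is B3LYP-D3(BJ)/def2-SVP throughout, and the kind of energy is electronic; a barrier is counted from the separated molecules; no structure was relaxed in a solvent model: each such model acts on the gas-phase geometries as they are. This step has a barrier of 9.0 kcal/mol in the gas phase and one of 11.5 kcal/mol in a conductor-like polarizable continuum model of acetonitrile; the shift with the change of medium is +2.5 kcal/mol. With 413 steps of this class counted, the shift of the barrier has +2.5 kcal/mol as its median and +1.9 kcal/mol to +3.8 kcal/mol as the span of eight in ten; this step, itself counted, lies within that span. With a further step of the class in view, add 2.5 kcal/mol to the value in the gas phase, and the result estimates that step's barrier in the conductor-like model of acetonitrile, in most cases within 1.3 kcal/mol (so far does the span reach from its median); that margin is on the change of medium alone; at 1.3 kcal/mol the margin is over half of the median's 2.5 kcal/mol: the rule says which way the barrier shifts rather than how far. Put to this step, the rule gives 9.0 kcal/mol plus 2.5 kcal/mol, or 11.5 kcal/mol: to the tenth the barrier computed in the conductor-like model of acetonitrile; had nothing been added, 2.5 kcal/mol would lie between the two.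

How often such an estimate holds was counted on some computed cases of the class; for further cases it may hold less often.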